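`C[C@@:4]1(C2OCCO2)[CH:6]=[CH:9][C:7]1=O`

The reactant is built on a four-membered ring that holds a ketone and a carbon-carbon double bond. C4 is its quaternary carbon: it bears a methyl group and a dioxolane ring joined through the acetal carbon, and it is bonded to C6 and to the carbonyl carbon C7. Next to C4 on one side, C7 carries the ketone oxygen; on the other side, C6 bears one hydrogen and is double-bonded to C9, which also bears one hydrogen and closes the ring at C7.

The reaction as drawn is `C[C@@:4]1(C2OCCO2)[CH:6]=[CH:9][C:7]1=O>>C/[C:4](C1OCCO1)=[CH:6]/[CH:9]=[C:7]=O`. As drawn, from left to right, this step is an electrocyclic ring opening of a cyclobutenone to a vinylketene. In the drawing, C7-C4 breaks. C6-C4 rises to a double bond, C7-C9 rises to a double bond, and C9-C6 drops to a single bond.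

From these structures one would expect the cost of the step to come from stretching C7-C4 before the new pi system has developed. The forecaster reasoned, probably mistakenly since an acetal group is inductively electron-withdrawing, that the acetal carbon should help C4 as it turns electron-poor. It also should follow, on that reasoning, that the methyl and acetal groups would trim the barrier of the unsubstituted ring. The forecaster pictured the breaking bond roughly midway stretched at the transition state and the twist of the ring ends at its midpoint as well; that transition state should be central. One would expect a single concerted stage with no intermediate.

What follows is electronic energy at B3LYP-D3(BJ)/def2-SVP in the gas phase wherever nothing else is named, with each barrier counted from the minimum at the reactant end of the path. By bond order is meant the Wiberg bond order in the IAO basis, by charge the IAO charge. The bond to look at is C7-C4. 1% into the stretch of the path in which the bonds change, the electronic energy at B3LYP-D3(BJ)/def2-SVP in the gas phase stands at 6.1 kcal/mol above the minimum at the reactant end of the path; C7-C4 is 1.66 Å long (bond order 0.84). How far along the stretch does C7-C4 reach the midpoint of its change? C7-C4 is half changed at 58% of the stretch of the path in which the bonds change.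

Where does the transition state lie? The transition state lies at 67% of that stretch. The blind forecast that the transition state would be central does not hold: judged by how far the bond change has come at the transition state, 63% (under 40% early, over 60% late), the transition state is late; the per cent of the stretch says where it lies on the way, which is another measure.

How high is the climb to that saddle point? The calculation arrives at a barrier of 31.5 kcal/mol in electronic energy above the minimum at the reactant end of the path at ωB97M-V/def2-TZVP//B3LYP-D3(BJ)/def2-SVP in the gas phase. Beside it stands a barrier of 27.3 kcal/mol in electronic energy above the minimum at the reactant end of the path at B3LYP-D3(BJ)/def2-SVP in the gas phase. The blind forecast of 27.0 kcal/mol for the barrier in electronic energy above the minimum at the reactant end of the path at B3LYP-D3(BJ)/def2-SVP in the gas phase lies 0.3 kcal/mol under the calculated value and counts as a hit.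

On the other side of the transition state, C7-C4 is the bond to read again. 75% into the stretch of the path in which the bonds change, the electronic energy at B3LYP-D3(BJ)/def2-SVP in the gas phase stands at 26.5 kcal/mol above the minimum at the reactant end of the path; C7-C4 is 2.25 Å long (bond order 0.27). At 75% of that stretch the path is not yet at its end: the energy there lies 32.4 kcal/mol above the minimum at the product end of the path. The step has a -5.9 kcal/mol reaction energy in electronic energy between the minima at the two ends of the path at B3LYP-D3(BJ)/def2-SVP in the gas phase.

How many stages does the path have? The blind forecast that the path would run in one stage holds: the path runs in one stage.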